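`O=C1CC[N+:7](=[CH2:4])[N-:2]1.C[CH:3]=[CH2:1]>>C[C@@H:3]1[CH2:4][N:7]2CCC(=O)[N:2]2[CH2:1]1`

`O=C1CC[N+:7](=[CH2:4])[N-:2]1.CO[CH:3]=[CH2:1]>>CO[C@H:3]1[CH2:4][N:7]2CCC(=O)[N:2]2[CH2:1]1`

The pair shown is made of two reactions of a single class: each time, from left to right as drawn, a 1,3-dipolar cycloaddition of an azomethine imine to an alkene.

The two reactions differ in one group, the one on C3: a methyl group in the methyl member, and in the methoxy member a methoxy group, bonded to C3 through its oxygen. On the left-hand side of each reaction stand two separate molecules. One is the azomethine imine, the same in both members: a five-membered ring in which N2 and N7 are neighbours. N2 carries the negative formal charge and is bonded to the carbonyl carbon. N7 carries the positive formal charge and is double-bonded to C4, a methylene carbon outside the ring. The other molecule is the alkene, in which C3 is double-bonded to the methylene carbon C1. On the right-hand side of each reaction stands one molecule with no formal charges, made of two five-membered rings that share N2 and N7. The right-hand side has two bonds that the left-hand side lacks: C4-C3 forms, and N2-C1 forms. C4-N7 drops to a single bond, and C3-C1 drops to a single bond. The changed group sits on C3 on both sides, directly on an atom whose bonds change. On the right-hand side, C3 stands in the new ring between C4 and C1.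

The structures of reactants and products were optimised once, in the gas phase, and both media use them; both reaction energies are defined alike: the difference between the separate, relaxed molecules of the two sides, with the left-hand side subtracted; reaction energies are ranked with their signs, the more negative being the lower, and not ranked at 1.0 kcal/mol or less apart; the four reaction energies are electronic energies, computed at B3LYP-D3(BJ)/def2-SVP.

In the gas phase the reaction energy of the methyl member is -42.2 kcal/mol and that of the methoxy member -39.0 kcal/mol; the difference comes to 3.2 kcal/mol, and the lower value belongs to the methyl member.

The reaction energies in a conductor-like polarizable continuum model of acetonitrile are -35.9 kcal/mol (the methyl member) and -31.7 kcal/mol (the methoxy member); the difference comes to 4.2 kcal/mol, and the lower value belongs to the methyl member.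

On paper, the methoxy member's reaction forwards and the methyl member's backwards add up to an exchange, whose energy is the methoxy member's reaction energy less the methyl member's.

Between the gas phase and the conductor-like model of acetonitrile the shifts in reaction energy are +6.3 kcal/mol for the methyl member, +7.3 kcal/mol for the methoxy member: the difference goes from +3.2 kcal/mol to +4.2 kcal/mol, a change of 1.0 kcal/mol.

From 303 reactions of this class 288 pairs were formed and counted: one reaction energy shifts by 5.5 kcal/mol and a pair's difference by 0.8 kcal/mol (median sizes); in eight pairs out of ten the difference changes by 1.6 kcal/mol at most; of 200 pairs with a lower member in the gas phase, that member is still the lower in the conductor-like model of acetonitrile in 165, the other one in 3, and the call is too close in 32; the pairs counted for the class include this pair.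

For one more pair from the class, take the difference in the conductor-like model of acetonitrile to be its value in the gas phase: within 1.6 kcal/mol of that value eight times out of ten; the lower member stays the lower in 165 of 200 pairs that can be ranked; a difference changes by 0.8 kcal/mol in the median, a reaction energy on its own shifts by 5.5 kcal/mol: at least twice as much; the counts compare one setting with the other and give no verdict on the continuum model.

This pair: a change of 1.0 kcal/mol in the difference, within the 1.6 kcal/mol that covers eight pairs in ten; the ranking is the same both times: the methyl member lies lower in the gas phase and in the conductor-like model of acetonitrile.

How often such an estimate holds was counted on some computed cases of the class; for further cases it may hold less often.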